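The question: at what point of its path does the saddle point of the step `CC[C@@:5]1(CC#N)[CH2:7][C:2](=O)[O:6]1>>CC[C:5](CC#N)=[CH2:7].O=[C:2]=[O:6]` lie, and where does that point stand among the steps of its class?

C7-C2 breaks and C5-O6 breaks. C7-C5 rises to a double bond, and O6-C2 rises to a double bond. The reactant is the single molecule `CC[C@@:5]1(CC#N)[CH2:7][C:2](=O)[O:6]1`, and the products are the alkene `CC[C:5](CC#N)=[CH2:7]` and `O=[C:2]=[O:6]`. The step drawn here, read from left to right, is a loss of carbon dioxide from a beta-lactone ([2+2] cycloreversion to an alkene).

The reactant holds a four-membered ring. Going round it, C5 is joined to C7, C7 to C2, C2 to O6, and O6 back to C5. The ring therefore consists of the labelled atoms and of no others. C2 is a carbonyl carbon: it carries a doubly bonded oxygen outside the ring, and with O6 it makes up the ester link. O6 stands between C2 and C5. C7 is a methylene carbon: beyond its two ring neighbours, C5 and C2, it bears two hydrogens and no substituent. It stands next to the carbonyl carbon on the side away from O6.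

All the substitution sits on C5. This carbon bears no hydrogen. Its four neighbours are O6, C7, an ethyl group and a cyanomethyl group, and it is drawn as a stereocentre with a defined configuration. The cyano group is not attached to C5 directly: a methylene group stands between them.

The two bonds that break lie on opposite edges of the ring and share no atom. The two remaining edges are the ones that become double bonds. One molecule thus gives two. C2, O6 and the carbonyl oxygen leave as carbon dioxide, and every other heavy atom stays in the alkene. There, C5 keeps its ethyl and cyanomethyl groups and is no longer a stereocentre, while C7 is the terminal methylene end. The bonds from C5 to these two groups are the same on both sides of the equation.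

The path of this step was traced from its saddle point down to both ends.

How far a bond has come means the share that it has made of its change in Wiberg bond order between the path's two ends; energies are electronic, at B3LYP-D3(BJ)/def2-SVP, in the gas phase, counted from the minimum at the reactant end of the path. This step's barrier is 35.7 kcal/mol and its reaction energy -10.9 kcal/mol. The saddle point has C7-C2 at 1.78 Å (bond order 0.57) and C5-O6 at 2.18 Å (bond order 0.17). 60%: so far, on the mean, the two breaking bonds have come at the saddle point; over 142 steps of the class, computed alike, the median is 59%, and the middle eight tenths run from 57% to 60%: this step lies at the upper edge of that span, within a point of its end. Cut in two at their median reaction energy, -14.7 kcal/mol, these steps stand so: the more downhill half has its saddle points at a median of 59%, the other half at 59%: within a point of each other: in this class the two halves do not part; this step is of the less downhill half. Three classes, computed alike and ordered by their median reaction energies, each with that median and, behind it, the median of how far the bonds have come at its saddle points: 233 steps of the kind a 1,3-dipolar cycloaddition of a diazo compound to an alkyne: -44.0 kcal/mol, 27%; this step's own class, 142 steps: -14.7 kcal/mol, 59%; 382 steps of the kind an azide-tetrazole ring closure: +0.9 kcal/mol, 36%. Over the steps of this step's class the bond in C7-C2's place is the further along at the saddle point in 0 of every 100, the one in C5-O6's place in 98; in 2 the two are level or no call can be made; in this step C5-O6 is the further along. Eight of ten or more of the steps of this step's class keep within 2 points of its median; allow for as much on a next step of the class. At the more reliable ωB97M-V/def2-TZVP the median reaction energy for the azide-tetrazole ring closure would be about -5 kcal/mol in place of +0.9 kcal/mol, so over half of the steps counted for it are downhill, not uphill.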